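In `C[C:1](C)=[C:4]=O.C[C:9]#[C:2]c1ccco1>>C[C:1]1(C)[C:4](=O)[C:2](c2ccco2)=[C:9]1C`, the bonds C1-C9 and C4-C2 have to be made, and no pair of atoms bonded on the left comes apart on the right. The step drawn here, read from left to right, is a [2+2] cycloaddition of a ketene with an alkyne to a cyclobutenone. Two molecules stand on the left. The ketene `C[C:1](C)=[C:4]=O` has C1 doubly bonded to C4, and C4 doubly bonded to oxygen; C1 carries two methyl groups. The alkyne `C[C:9]#[C:2]c1ccco1` has C9 and C2 joined by a triple bond; C9 carries a methyl group, and C2 carries a furan ring, attached through the ring carbon next to the ring oxygen. The right side holds one molecule, the product `C[C:9]1=[C:2](c2ccco2)[C:4](=O)[C:1]1(C)C`, which contains a four-membered ring. The new bond C1-C9 joins the ketene carbon bearing two methyl groups to the alkyne carbon bearing one. The new bond C4-C2 joins the carbonyl carbon to the alkyne carbon bearing the furan ring. C1-C4 drops to a single bond. C2-C9 drops to a double bond, the carbon-carbon double bond of the product's ring. C1 has four carbon neighbours on the right: C4, C9 and its two methyl carbons.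

All energies are electronic energies in the gas phase; only the level of the energy changes: the geometries are those of B3LYP-D3(BJ)/def2-SVP; reaction energies are differences between the separate, relaxed molecules of the two sides. For this step the calculation gives a reaction energy of -49.5 kcal/mol at B3LYP-D3(BJ)/def2-SVP and of -47.8 kcal/mol at ωB97M-V/def2-TZVP; the shift is +1.7 kcal/mol. Over 76 counted steps of this class, the shift has a median of +2.2 kcal/mol, eight of ten from +0.3 kcal/mol to +3.5 kcal/mol; this step is among those counted and lies inside that span. For a further step of this class, add 2.2 kcal/mol to the value at B3LYP-D3(BJ)/def2-SVP, and the result estimates its reaction energy at ωB97M-V/def2-TZVP; the margin is 1.9 kcal/mol, as far as that span reaches from the median; that margin is on the change of level alone. Applied to this step, the rule turns -49.5 kcal/mol into -47.3 kcal/mol (plus 2.2 kcal/mol), against -47.8 kcal/mol at ωB97M-V/def2-TZVP, 0.5 kcal/mol away, inside the margin.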